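`Clc1cccc([C:5]2=[CH:2][CH:3]=[CH:4][C@H:9]2[SiH3:8])c1>>Clc1cccc([C@@:5]2([SiH3:8])[CH:9]=[CH:4][CH:3]=[CH:2]2)c1`

`CO[C:5]1=[CH:2][CH:3]=[CH:4][C@@H:9]1[SiH3:8]>>CO[C@@:5]1([SiH3:8])[CH:2]=[CH:3][CH:4]=[CH:9]1`

Each of the two reactions drawn here, read from left to right, is a [1,5]-sigmatropic shift of a silyl group around a cyclopentadiene ring.

The single change in constitution between the two structures is the group on C5: the 3-chlorophenyl member has a 3-chlorophenyl ring there, joined through one of its ring carbons, and the methoxy member has an oxygen there, with a methyl group on that oxygen. Nothing else differs in the drawings but the stereo marks: the reactants are drawn with opposite configurations at C9, which does not affect the barriers. Each reactant is built on a five-membered carbon ring with two double bonds and one saturated ring carbon, and that saturated carbon carries a silyl group and a hydrogen. Labels, for later me: C9 is the saturated carbon and holds Si8, C5 is its ring neighbour and is double-bonded to C2, and C3 is double-bonded to C4. The same bonds change in both reactions: Si8-C5 forms and Si8-C9 breaks. C5-C2 drops to a single bond, C2-C3 rises to a double bond, C3-C4 drops to a single bond and C9-C4 rises to a double bond. The varied group stands directly on an atom that gains a bond, and next to C9, the atom that loses one. In each product, C5 holds Si8 and the varied group, and C9 keeps its hydrogen.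

Every barrier below is computed at B3LYP-D3(BJ)/def2-SVP in the gas phase; both members' barriers are counted from the reactant at its lowest located minimum; two barriers that lie 1.0 kcal/mol or less apart count as too close to call; one set of geometries, from B3LYP-D3(BJ)/def2-SVP, serves both kinds of energy, and the harmonic frequencies come from there too; for the free energies every molecule counts as an ideal gas at 1 atm and 298.15 K.

In electronic energy the barrier is 17.2 kcal/mol for the 3-chlorophenyl member and 20.9 kcal/mol for the methoxy member: the two lie 3.7 kcal/mol apart, and the 3-chlorophenyl member has the lower barrier.

The 3-chlorophenyl member comes to a barrier of 17.3 kcal/mol in free energy, the methoxy member to one of 21.2 kcal/mol: the two lie 3.9 kcal/mol apart, and the 3-chlorophenyl member has the lower barrier.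

Going from electronic energy to free energy, the barrier of the 3-chlorophenyl member moves by +0.1 kcal/mol, that of the methoxy member by +0.3 kcal/mol; with its sign, as the methoxy member's barrier less the 3-chlorophenyl member's, the gap reads +3.7 kcal/mol and then +3.9 kcal/mol: a move of 0.2 kcal/mol.

Among 132 counted pairs that 107 reactions of the class form, by size, the median move is 0.5 kcal/mol for a barrier and 0.3 kcal/mol for a gap, and eight gaps of ten move by 0.6 kcal/mol or less; the order that is called in electronic energy, in 98 pairs, stands in free energy in 93, is turned round in none and is too close to call in 5; this pair is among those counted.

As for a further pair of this class, the gap in free energy is estimated as the gap in electronic energy, plus or minus 0.6 kcal/mol in eight cases of ten; a barrier by itself moves by 0.5 kcal/mol in the median, more than a gap (0.3 kcal/mol) but less than twice as far; how true the harmonic treatment is lies outside these numbers.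

Worked on this pair: a move of 0.2 kcal/mol, within the 0.6 kcal/mol that eight of ten keep; the 3-chlorophenyl member has the lower barrier in electronic energy and in free energy alike: the order holds.

How often such an estimate holds was counted on some computed cases of the class; for further cases it may hold less often.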